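`c1ccc([N+:7](=[CH2:1])[O-:6])cc1.CC/[CH:9]=[CH:5]/C=O>>CC[C@H:9]1[O:6][N:7](c2ccccc2)[CH2:1][C@@H:5]1C=O`

`COC(=O)C[N+:7](=[CH2:1])[O-:6].CC/[CH:9]=[CH:5]/C=O>>CC[C@@H:9]1[O:6][N:7](CC(=O)OC)[CH2:1][C@H:5]1C=O`

The two reactions drawn here belong to one class: read from left to right, each is a 1,3-dipolar cycloaddition of a nitrone to an alkene.

Single change between the two reactions: the group on N7. The phenyl member carries a phenyl ring there, bonded to N7 through a ring carbon; the (methoxycarbonyl)methyl member carries a methylene carbon bearing a methyl ester. Everything else in the two reactions is drawn alike, except that the products are drawn with mirror-image configurations at C5 and C9; that hand is arbitrary, as each reaction gives both enantiomers. Each nitrone has a three-atom unit, C1, N7 and O6: C1 is an unsubstituted methylene end double-bonded to N7, N7 has the formal positive charge and O6 the formal negative one. The partner is the same molecule in both: an unsaturated aldehyde, trans as drawn, with an ethyl group on C9 and a formyl group on C5. C5-C9 is its reacting double bond. Two bonds form in both members: C1-C5 and O6-C9. No bond breaks in the drawing. C1-N7 drops to a single bond, and C5-C9 drops to a single bond. N7 forms no new bond itself. The varied group stands on this middle atom of the unit, directly next to C1 and O6, the two atoms that take on new bonds. Each product is a saturated five-membered ring, running O6, N7, C1, C5, C9, with the formyl group on C5, the ethyl group on C9 and the member's own group still on N7.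

The energies at both levels rest on the geometries optimised at B3LYP-D3(BJ)/def2-SVP; the kind of energy and the medium stay the same throughout: electronic energy, in the gas phase; the two barriers have one kind of zero: the separated molecules; at 1.0 kcal/mol or less a gap counts as too close to call. At M06-2X/def2-TZVP one finds a barrier of 7.9 kcal/mol for the phenyl member and of 11.3 kcal/mol for the (methoxycarbonyl)methyl member: the phenyl member has the lower one, by 3.4 kcal/mol. The phenyl member's barrier stands at 7.2 kcal/mol and the (methoxycarbonyl)methyl member's at 10.4 kcal/mol at ωB97M-V/def2-TZVP; the phenyl member's is the lower by 3.2 kcal/mol. Set against M06-2X/def2-TZVP, ωB97M-V/def2-TZVP moves the phenyl member's barrier by -0.7 kcal/mol and the (methoxycarbonyl)methyl member's by -0.9 kcal/mol: the gap (the (methoxycarbonyl)methyl member's barrier less the phenyl member's) goes from +3.4 kcal/mol to +3.2 kcal/mol and so moves by 0.2 kcal/mol. Taking the counted pairs of the class together, 268 pairs of 330 reactions, 0.7 kcal/mol is the median size of a barrier's move and 0.2 kcal/mol that of a gap's; eight of ten gaps move by 0.5 kcal/mol or less; counted over the 170 pairs whose gap is called at M06-2X/def2-TZVP: the same order at ωB97M-V/def2-TZVP in 159, the other order in none, too close to call in 11; the count holds this pair too. When a further pair of the class is taken up, carry the gap over from M06-2X/def2-TZVP to ωB97M-V/def2-TZVP unchanged and allow 0.5 kcal/mol, which covers eight cases of ten; a barrier by itself moves by 0.7 kcal/mol in the median, at least twice as far as a gap (0.2 kcal/mol); what is counted is how the change of level carries through a pair, not the error of either level. Worked on this pair: a move of 0.2 kcal/mol, within the 0.5 kcal/mol that eight of ten keep; and the order stands: the lower barrier is the phenyl member's at M06-2X/def2-TZVP and at ωB97M-V/def2-TZVP.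

How often such an estimate holds was counted on some computed cases of the class; for further cases it may hold less often.

The members are compared by their exo transition states, and the endo ones are left out.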